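In `COC(=O)[C:9]#[N+:5][S-:4].C[C:7]1=[CH:2]C1>>COC(=O)[C:9]1=[N:5][S:4][C@@H:2]2C[C@:7]12C`, C9-C7 and S4-C2 are the bonds that have to be made. The step drawn here, read from left to right, is a 1,3-dipolar cycloaddition of a nitrile sulfide to an alkene.

What are the two molecules on the left? One is `COC(=O)[C:9]#[N+:5][S-:4]`, a methyl ester whose carbonyl carbon is attached to C9. C9 is triply bonded to N5, which bears the formal positive charge, and S4, at the end of the chain, bears the formal negative charge. The other is `C[C:7]1=[CH:2]C1`, a three-membered carbon ring containing one double bond. That double bond is C7-C2; C7 carries a methyl group, C2 one hydrogen, and the third ring atom is a methylene carbon.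

What is broken? No bond breaks outright. C7-C2 drops to a single bond, and C9-N5, triple on the left, is double on the right.

What stands on the right? The product, `COC(=O)[C:9]1=[N:5][S:4][C@@H:2]2C[C@:7]12C`, is one molecule without formal charges, made of two fused rings: a five-membered ring containing sulfur and nitrogen, and a three-membered carbon ring. The ring with sulfur runs through C9, N5, S4, C2 and C7, and C7-C2 is the edge it shares with the carbon ring. C7 and C2 are both drawn with a defined configuration.

Both levels are run on one set of geometries, from B3LYP-D3(BJ)/def2-SVP; all energies are electronic energies in the gas phase; reaction energies are differences between the separate, relaxed molecules of the two sides. This step's reaction energy is -73.2 kcal/mol at B3LYP-D3(BJ)/def2-SVP and -83.2 kcal/mol at ωB97M-V/def2-TZVP; that is a shift of -10.0 kcal/mol. Among the 792 steps counted for this class, the median shift is -7.6 kcal/mol, with eight of ten between -9.4 kcal/mol and -6.3 kcal/mol; this step, one of those counted, lies under that span. With a further step of this class in hand, its reaction energy at B3LYP-D3(BJ)/def2-SVP less 7.6 kcal/mol stands for the one at ωB97M-V/def2-TZVP, give or take 1.8 kcal/mol, as far as that span reaches from the median; the margin tells how well the one level can stand in for the other in this class, not how accurate either is. On this step: -73.2 kcal/mol less 7.6 kcal/mol gives -80.8 kcal/mol, against -83.2 kcal/mol at ωB97M-V/def2-TZVP, a gap of 2.4 kcal/mol, outside the margin.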